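Student: This ring with an acetyl group on its nitrogen loses two hydrogens; what can I read off the two sides, and what does the step change?

Tutor: Start with the groups in the drawing: `CC(=O)N1[CH2:7][CH:5]=[C:2](c2ccccc2)[CH2:1]1>>CC(=O)n1[cH:7][cH:5][c:2](-c2ccccc2)[cH:1]1.[H][H]`. The acetyl group sits on the ring nitrogen, and the two reacting carbons, C1 and C7, are both bonded to that nitrogen, each two bonds from the carbonyl carbon. A phenyl group sits on C2, one bond from C1 and two bonds from C7, while C5, next to C7, carries a single hydrogen.

As drawn, from left to right, this step is a loss of dihydrogen from a five-membered ring (a 1,4-elimination across the ring).

On the left stands one molecule, `CC(=O)N1[CH2:7][CH:5]=[C:2](c2ccccc2)[CH2:1]1`, the acetamide of a cyclic amine whose ring holds a double bond between C5 and C2. C1 and C7 each carry two hydrogens, and one of each pair is named here after its carbon: H1 on C1, H7 on C7. On the right stand two molecules: `CC(=O)n1[cH:7][cH:5][c:2](-c2ccccc2)[cH:1]1`, a pyrrole bearing the acetyl and phenyl groups, and dihydrogen, `[H][H]`. The C1-H1 bond breaks, the H7-C7 bond breaks, and H7-H1 is the new bond, joining the two named hydrogens in one molecule. Reading the pyrrole ring with alternating double bonds, C7-C5 rises to a double bond, C2-C1 rises to a double bond, and C5-C2 drops to a single bond.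

A single level serves throughout, B3LYP-D3(BJ)/def2-SVP in the gas phase, for geometries and harmonic frequencies too; throughout this class one molecule becomes two; the two reaction energies told here are taken between the separate, relaxed molecules of the two sides, as the product side's energy less the reactant side's; free energies are for ideal gases at 298.15 K, each species at 1 atm. This step has an electronic reaction energy of 16.4 kcal/mol; in free energy it stands at 2.0 kcal/mol: a correction of -14.4 kcal/mol. By itself the entropy term is -8.1 kcal/mol: each of the two products has translation and rotation of its own, where the one reactant had a single share; beside the entropy term stands -6.3 kcal/mol of zero-point energy and thermal enthalpy. Taking every class together, over 8,144 computed steps in which one molecule becomes two, none larger than 24 non-hydrogen atoms, the median correction is -15.1 kcal/mol, four in five from -17.1 kcal/mol to -13.3 kcal/mol; so a step of no known class is estimated by its electronic reaction energy less 15.1 kcal/mol, with 2.0 kcal/mol as the margin. That margin comes from the steps counted, most of which lose a small molecule, and does not hold for every class: many steps that split a molecule take off about 18 kcal/mol. In this class by itself 210 steps are counted: a median correction of -14.7 kcal/mol, with four in five from -15.8 kcal/mol to -14.0 kcal/mol; this step's own correction lies inside that range. Knowing the class sharpens the estimate: take 14.7 kcal/mol off the electronic reaction energy of a further step to reach the one in free energy, margin 1.1 kcal/mol, that range's farthest reach from its median; the two margins come from how far the corrections scatter; the error of the level itself is in neither. On this step, by the count of molecules alone, 16.4 kcal/mol less 15.1 kcal/mol gives 1.3 kcal/mol, 0.7 kcal/mol from the computed 2.0 kcal/mol: inside the count's margin of 2.0 kcal/mol. With the class known, 16.4 kcal/mol less 14.7 kcal/mol comes to 1.7 kcal/mol, which leaves 0.3 kcal/mol to the computed 2.0 kcal/mol, inside the class's margin of 1.1 kcal/mol; the nearer estimate is the class's.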